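Read the groups at the reacting atoms off this drawing: `C[C:2]([O:8][CH2:3][C:9](C1OCCO1)=[CH2:7])=[S:6]>>C[C:2](=[O:8])[S:6][CH2:7][C:9](C1OCCO1)=[CH2:3]`. What does C2 carry? It bears a methyl group, a double bond to the sulfur S6 and a single bond to the oxygen O8. O8 is joined to the methylene carbon C3, and C3 to C9. What sits on C9? It has a double bond to the methylene end C7, and its third neighbour is a five-membered ring with two oxygens, attached through the carbon between those oxygens. As drawn, from left to right, this step is a concerted [3,3] rearrangement of an O-allylic thiono compound to the S-allylic thiolo compound. Which bonds change, then? S6-C7 forms and O8-C3 breaks. C2-O8 rises to a double bond and S6-C2 drops to a single bond. At the other end of the chain, C9-C7 drops to a single bond and C3-C9 rises to a double bond. And the product? What is new in it is the sulfur link: S6 joins C2, now a carbonyl carbon, to C7, and C3 is now the methylene end on C9. Both barriers are electronic energies in the gas phase, counted from the reactant at its lowest located minimum, on geometries from B3LYP-D3(BJ)/def2-SVP. From B3LYP-D3(BJ)/def2-SVP to ωB97M-V/def2-TZVP this step's barrier goes from 28.7 kcal/mol to 33.5 kcal/mol: by +4.8 kcal/mol. Its class, 201 steps computed alike, has a median of +5.1 kcal/mol for that change, with eight of ten from +4.1 kcal/mol to +5.8 kcal/mol: this step lies inside that span. The rule to carry over to a next step of this class computed alike: barrier at B3LYP-D3(BJ)/def2-SVP plus the class's median gives the barrier at ωB97M-V/def2-TZVP, within 1.0 kcal/mol for eight of ten or more of the steps counted. This step itself: 28.7 kcal/mol at B3LYP-D3(BJ)/def2-SVP against 33.5 kcal/mol at ωB97M-V/def2-TZVP, 4.8 kcal/mol apart; with the median added 33.8 kcal/mol, 0.3 kcal/mol apart: within the allowance. This step does not belong to the 201 steps counted.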